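`C[C:4](C)=[N+:5]=[N-:6].C[C:8](C)=[CH2:7]>>C[C:4]1(C)[N:5]=[N:6][C:8](C)(C)[CH2:7]1`

`C[C:4](C)=[N+:5]=[N-:6].CC(=O)[C:8](C)=[CH2:7]>>CC(=O)[C@:8]1(C)[N:6]=[N:5][C:4](C)(C)[CH2:7]1`

The two reactions drawn here belong to one class: read from left to right, each is a 1,3-dipolar cycloaddition of a diazo compound to an alkene.

One group separates the two reactions: a methyl group on C8 in the methyl member stands as an acetyl group on C8 in the acetyl member. The diazo compound is the same molecule in both, with two methyl groups on its carbon C4, a formally positive N5 at the centre and a formally negative N6 at the end. The alkene has an unsubstituted methylene end, C7, double-bonded to C8. In the methyl member, C8 carries two methyl groups; in the acetyl member, it carries one methyl group and the acetyl group, whose carbonyl carbon is bonded directly to C8. Two bonds form in both reactions: C4-C7 joins the carbon of the diazo compound to the methylene end, and N6-C8 joins the terminal nitrogen to the substituted alkene carbon. The changed group thus sits on an atom that gains a bond. C4-N5 drops to a single bond, and C7-C8 drops to a single bond. Each product is a five-membered ring of C4, N5, N6, C8 and C7 with a nitrogen-nitrogen double bond. The product of the acetyl member has a stereocentre at C8, drawn as one enantiomer.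

Two barriers that lie 1.0 kcal/mol or less apart count as too close to call; the zero of both barriers is the separated molecules; every barrier below is an electronic energy in the gas phase; each structure is the one optimised at B3LYP-D3(BJ)/def2-SVP, whatever the level of its energy.

At M06-2X/def2-TZVP, the methyl member has a barrier of 15.2 kcal/mol and the acetyl member one of 7.1 kcal/mol; the gap is 8.1 kcal/mol, and the lower barrier is the acetyl member's.

At ωB97M-V/def2-TZVP one finds a barrier of 13.6 kcal/mol for the methyl member and of 5.6 kcal/mol for the acetyl member; between the two lies a gap of 8.0 kcal/mol, the acetyl member being the lower.

The barriers move by -1.6 kcal/mol for the methyl member and by -1.5 kcal/mol for the acetyl member between M06-2X/def2-TZVP and ωB97M-V/def2-TZVP; the gap between the two, counted as the acetyl member's barrier less the methyl member's, changes from -8.1 kcal/mol to -8.0 kcal/mol, by 0.1 kcal/mol.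

Across 131 counted pairs of 148 reactions in this class, 1.2 kcal/mol is the median size of a barrier's move and 0.3 kcal/mol that of a gap's; eight of ten gaps move by 0.6 kcal/mol or less; 109 of the pairs have a gap that is called at M06-2X/def2-TZVP: at ωB97M-V/def2-TZVP the order is kept in 108 of these, turned round in none and too close to call in 1; this pair is one of those counted.

Should a further pair of this class come up, what the gap is at M06-2X/def2-TZVP serves as the estimate at ωB97M-V/def2-TZVP, and 0.6 kcal/mol is what eight of ten keep within; a barrier by itself moves by 1.2 kcal/mol in the median, at least twice as far as a gap (0.3 kcal/mol); these numbers leave aside how near either level comes to the truth.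

This pair's gap moves by 0.1 kcal/mol, within the 0.6 kcal/mol that eight of ten keep; the pair's order holds: the acetyl member has the lower barrier at M06-2X/def2-TZVP and at ωB97M-V/def2-TZVP.

How often such an estimate holds was counted on some computed cases of the class; for further cases it may hold less often.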